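Question: for the cycloaddition of `[CH2:6]=[CH:2][C:3](=[CH2:1])F` to `CO/[CH:5]=[CH:8]/[N+](=O)[O-]`, state which bonds change and what the barrier comes to at each level of theory applied to the optimised geometries.

Answer. Two bonds have to be made: C6-C5 forms, and C1-C8 forms. No bond is broken outright. The labelled reaction is `F[C:3]([CH:2]=[CH2:6])=[CH2:1].CO/[CH:5]=[CH:8]/[N+](=O)[O-]>>CO[C@H:5]1[CH2:6][CH:2]=[C:3](F)[CH2:1][C@@H:8]1[N+](=O)[O-]`. In the four-carbon chain of `F[C:3]([CH:2]=[CH2:6])=[CH2:1]`, C6 and C1 are the methylene ends, C2 and C3 are the inner carbons, and C3 carries the fluorine. In `CO/[CH:5]=[CH:8]/[N+](=O)[O-]`, C5 bears the methoxy group and C8 the nitro group. As the two ends of the chain bond to C5 and C8, C6-C2 drops to a single bond, C3-C1 drops to a single bond, and C5-C8 drops to a single bond. The inner bond C2-C3 rises to a double bond. The product `CO[C@H]1CC=C(F)C[C@@H]1[N+](=O)[O-]` is a cyclohexene in which the methoxy and nitro groups stand on neighbouring ring carbons and the fluorine stands on the remaining double bond. At the saddle point the reacting atoms form a ring of six atoms, and the approach is endo.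

How high is this saddle point, and how does the answer depend on the level that is named with it? The convention comes before any number: what follows is electronic energy at B3LYP-D3(BJ)/def2-SVP in the gas phase wherever nothing else is named, with each barrier counted from the separated molecules. All geometries, the saddle point's and those of the minima on both sides, were optimised at that level; every other level is a single point on them.

At the geometry's own level, the climb comes out as a barrier of 18.7 kcal/mol in electronic energy above the separated molecules at B3LYP-D3(BJ)/def2-SVP in the gas phase. The step ends at a reaction energy of -42.0 kcal/mol in electronic energy between the separate, relaxed molecules of the two sides at B3LYP-D3(BJ)/def2-SVP in the gas phase.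

What does a change of functional with the basis set kept give? The single points yield a barrier of 22.6 kcal/mol in electronic energy above the separated molecules at ωB97X-D/def2-SVP//B3LYP-D3(BJ)/def2-SVP in the gas phase. As for the shift, going from B3LYP-D3(BJ)/def2-SVP to ωB97X-D/def2-SVP//B3LYP-D3(BJ)/def2-SVP, in electronic energy in the gas phase, raises the barrier, counted from the separated molecules, by 3.9 kcal/mol. The same single points give a reaction energy of -49.7 kcal/mol in electronic energy between the separate, relaxed molecules of the two sides at ωB97X-D/def2-SVP//B3LYP-D3(BJ)/def2-SVP in the gas phase.

What does the third level give, which differs in both functional and basis set? Here the result is a barrier of 25.7 kcal/mol in electronic energy above the separated molecules at ωB97M-V/def2-TZVP//B3LYP-D3(BJ)/def2-SVP in the gas phase. Beside it stands a reaction energy of -44.6 kcal/mol in electronic energy between the separate, relaxed molecules of the two sides at ωB97M-V/def2-TZVP//B3LYP-D3(BJ)/def2-SVP in the gas phase. Against the geometry's own level, going from B3LYP-D3(BJ)/def2-SVP to ωB97M-V/def2-TZVP//B3LYP-D3(BJ)/def2-SVP, in electronic energy in the gas phase, raises the barrier, counted from the separated molecules, by 7.0 kcal/mol.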